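The forecaster could see the structures, the bonds that change, the level and the medium. It could see no number of the calculation. I put myself in that seat. The drawing is this: `COC(=O)c1ccc([C@H:2]2[CH:9]=[CH:3][CH2:4][C:7](=O)[O:1]2)cc1>>COC(=O)c1ccc(/[CH:2]=[CH:9]/[CH:3]=[CH2:4])cc1.O=[C:7]=[O:1]`. As drawn, from left to right, this step is a retro-hetero-Diels-Alder loss of carbon dioxide from a 3,6-dihydro-2-pyranone to a diene.

I read the drawing. The ring has six atoms. Walking round it from the oxygen, I meet O1, C2, C9, C3, C4 and C7. C2 carries the aryl ring with its para ester group. C4 is a methylene. C7 is the carbonyl carbon. Two bonds break: C2-O1 and C4-C7. C3-C9 drops to a single bond. C4-C3 and C9-C2 rise to double bonds. O1-C7 gains double-bond character, and that fragment leaves as carbon dioxide.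

Now the forecaster's reasoning. The forecaster argued that partial positive or radical character at C2 would spread into the aryl ring. It reasoned that this would keep the barrier down. It expected C2-O1 to run ahead for the same reason. The forecaster thought that C4 would get no comparable help, so C4-C7 should lag and stay the shorter bond at the transition state. It pictured an intermediate degree of bond breaking. It concluded that the transition state would be central. It guessed a figure for the barrier and a length for each breaking bond.

Now the calculation, height of the climb to begin with. I need the terms for that. Energies are given in electronic energy at ωB97M-V/def2-TZVP//B3LYP-D3(BJ)/def2-SVP in the gas phase, unless something else is named, and a barrier is counted from the reactant at its lowest located minimum. The climb comes out as a 38.7 kcal/mol barrier in electronic energy above the reactant at its lowest located minimum at ωB97M-V/def2-TZVP//B3LYP-D3(BJ)/def2-SVP in the gas phase. The blind forecast of 37.0 kcal/mol for the barrier in electronic energy above the reactant at its lowest located minimum at ωB97M-V/def2-TZVP//B3LYP-D3(BJ)/def2-SVP in the gas phase lies 1.7 kcal/mol under the calculated value and counts as a hit. I also want the energy of the whole step. It stands at a reaction energy of -1.9 kcal/mol in electronic energy between the separate, relaxed molecules of the two sides at ωB97M-V/def2-TZVP//B3LYP-D3(BJ)/def2-SVP in the gas phase.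

Now I look inside the saddle point. I need the meaning of my measures here. The charges are IAO charges and the bond orders are of Wiberg's kind, in the IAO basis, at B3LYP-D3(BJ)/def2-SVP. I take the two breaking bonds by bond order. The bond order of C2-O1 at the transition state, 0.26, is smaller than that of C4-C7, 0.67. I put each on its own scale. C4-C7 stands at 31% of its change in bond order at the transition state, and C2-O1 stands at 72% of its change in bond order. On average the two breaking bonds stand at 52% of their change in bond order. The next question is the overall look of the saddle point. The blind forecast that the transition state would be central holds: this is a central transition state. As to the sequence, along the path C2-O1 changes before C4-C7. As for the shape, along the path the bonds change in one stage.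

I check the remaining bonds. Around the ring I read C4-C3 with a bond order of 1.24 at the transition state, C9-C2 with a bond order of 1.37 and C3-C9 with a bond order of 1.50. Toward carbon dioxide I find O1-C7 with a bond order of 1.48. At the oxygen I set O1 with a charge of -0.33 e at the reactant end of the path beside O1 with a charge of -0.46 e at the transition state. At the carbonyl carbon I set C7 with a charge of 0.52 e at the reactant end of the path beside C7 with a charge of 0.53 e at the transition state.

The lengths remain. I take the carbon-carbon bond now. I start from a C4-C7 distance of 1.52 Å at the reactant end of the path. Then I reach a C4-C7 distance of 1.72 Å at the transition state. The forecast of 2.10 Å for C4-C7 is 0.38 Å longer than the calculated value. One bond is left, the carbon-oxygen bond. Its journey starts with a C2-O1 distance of 1.43 Å at the reactant end of the path. The saddle point carries a C2-O1 distance of 2.22 Å at the transition state. The forecast of 2.22 Å for C2-O1 is exactly the calculated value and counts as a hit.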